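Student: When somebody quotes "the barrier" for this epoxidation, which number do they mean?

Start with the molecules as drawn. The alkene `[CH2:8]=[C:5](CC)C(=O)OC` has its double bond between C5 and C8. C5 carries an ethyl group and a methyl ester group, and C8 is a plain methylene end. The peroxy acid `C[C:2](=[O:10])[O:6][OH:1]` ends in the chain O6, O1, H1, and the carbonyl oxygen O10 sits on C2. To reach `CC[C@@:5]1(C(=O)OC)[CH2:8][O:1]1` and `C[C:2](=[O:6])[OH:10]`, O1 has to be handed over. C8-O1 forms and C5-O1 forms, O1-O6 breaks, O1-H1 breaks, and H1-O10 forms. C8-C5 and C2-O10 drop to single bonds, and C2-O6 rises to a double bond.

From the structures alone, the forecaster reasoned that the oxygen transfer should be harder when an ester group sits on the double bond. It thought that the ethyl group would give back a part of this. The forecaster judged that the s-trans shape would add something on top. For the reaction energy, the forecaster argued that a weak oxygen-oxygen bond and a pi bond would be traded for two strong carbon-oxygen bonds, and it expected a strongly exothermic step. It thought that the lost conjugation and the fully substituted ring carbon would trim this somewhat.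

Now a convention is needed: barriers are counted from the separated molecules; unless something else is named they are given in electronic energy, in the gas phase, at ωB97M-V/def2-TZVP//B3LYP-D3(BJ)/def2-SVP. In that convention the saddle point stands as a 24.4 kcal/mol barrier in electronic energy above the separated molecules at ωB97M-V/def2-TZVP//B3LYP-D3(BJ)/def2-SVP in the gas phase. On the height of the climb, the blind forecast of 19.0 kcal/mol for the barrier in electronic energy above the separated molecules at ωB97M-V/def2-TZVP//B3LYP-D3(BJ)/def2-SVP in the gas phase was 5.4 kcal/mol too low. The products lie at a reaction energy of -48.5 kcal/mol in electronic energy between the separate, relaxed molecules of the two sides at ωB97M-V/def2-TZVP//B3LYP-D3(BJ)/def2-SVP in the gas phase. The blind forecast of -52.0 kcal/mol for the reaction energy in electronic energy between the separate, relaxed molecules of the two sides at ωB97M-V/def2-TZVP//B3LYP-D3(BJ)/def2-SVP in the gas phase was 3.5 kcal/mol too low.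

Next, change only the kind of energy. With vibrations at rest included, going from electronic energy to electronic energy with zero-point energy at B3LYP-D3(BJ)/def2-SVP in the gas phase moves the barrier, counted from the separated molecules, by 0.4 kcal/mol, which counts as about the same. One step on, going from electronic energy to enthalpy at B3LYP-D3(BJ)/def2-SVP in the gas phase moves the barrier, counted from the separated molecules, by 0.4 kcal/mol, which counts as about the same. The free energy is another matter: going from electronic energy to free energy (harmonic, 1 atm) at B3LYP-D3(BJ)/def2-SVP in the gas phase raises the barrier, counted from the separated molecules, by 11.1 kcal/mol. Soft vibrations can be handled after Grimme. Each vibration's entropy is then placed between that of a harmonic oscillator and that of a free rotor, nearer the rotor the softer the vibration, while zero-point energy and enthalpy stay harmonic. With this treatment, going from electronic energy to free energy (low modes after Grimme, 1 atm) at B3LYP-D3(BJ)/def2-SVP in the gas phase raises the barrier, counted from the separated molecules, by 12.5 kcal/mol. Moving the standard state as well leaves a 35.0 kcal/mol barrier in free energy (low modes after Grimme, 1 M) above the separated molecules at ωB97M-V/def2-TZVP//B3LYP-D3(BJ)/def2-SVP in the gas phase.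

Then keep the geometries and change the level: the barrier in electronic energy above the separated molecules in the gas phase, always with the saddle point and the minima on both sides as optimised at B3LYP-D3(BJ)/def2-SVP, comes to 11.6 kcal/mol at B3LYP-D3(BJ)/def2-SVP, 21.5 kcal/mol at ωB97X-D/6-311+G(d,p), 22.3 kcal/mol at ωB97X-D/def2-SVP, 24.6 kcal/mol at ωB97X-D/def2-TZVP and 24.4 kcal/mol at ωB97M-V/def2-TZVP. Against the geometry's own level, in electronic energy in the gas phase, the change from B3LYP-D3(BJ)/def2-SVP to ωB97X-D/def2-TZVP//B3LYP-D3(BJ)/def2-SVP raises the barrier, counted from the separated molecules, by 13.0 kcal/mol.

The surroundings come at the end. For acetonitrile, going from the gas phase to the SMD (solvation model based on density) continuum model of acetonitrile at B3LYP-D3(BJ)/def2-SVP, in electronic energy, moves the barrier, counted from the separated molecules, by 0.9 kcal/mol, which counts as about the same. For toluene, going from the gas phase to the SMD (solvation model based on density) continuum model of toluene at B3LYP-D3(BJ)/def2-SVP, in electronic energy, moves the barrier, counted from the separated molecules, by 0.9 kcal/mol, which counts as about the same.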